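`C[CH:5]=[O:3].C[CH:2]1CC=[C:6]1[CH3:7]`

A methyl group and a hydrogen sit on the carbonyl carbon C5 of `C[CH:5]=[O:3]`, and O3 is its carbonyl oxygen. In `C[CH:2]1CC=[C:6]1[CH3:7]`, a four-membered ring, C2 carries a methyl group and a hydrogen and is bonded to C6 and to the ring's methylene carbon. C6 is an alkene carbon that bears the methyl carbon C7, and H7 is one of the hydrogens on C7. The step as drawn is `C[CH:5]=[O:3].C[CH:2]1CC=[C:6]1[CH3:7]>>C[CH:5]([OH:3])[CH:2](C)CC=[C:6]=[CH2:7]`.

Sorted by what happens to the bonds, this step stands with steps that start from two molecules, from a public data set, recomputed at one level, in which likewise a carbon-carbon bond forms, a hydrogen-oxygen bond forms, a carbon-carbon bond breaks, a carbon-hydrogen bond breaks, a carbon-carbon single bond becomes a double bond and a carbon-oxygen double bond becomes a single bond. In the steps of one class the same bonds change and the same ones share an atom; the members have at most 10 non-hydrogen atoms.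

Which atoms take new partners? C5-C2 forms, joining the aldehyde carbon to the ring carbon that bears the methyl group. O3-H7 forms as C7-H7 breaks, and H7 passes from carbon to oxygen. C2-C6 breaks in the same step, and the four-membered ring opens.

What becomes of the multiple bonds? C5-O3 drops to a single bond, and C7-C6 rises to a double bond.

Which atoms make up the ring at the saddle point? C2, C5, O3, H7, C7 and C6 form a ring of six atoms there.

What is new in the product `C[CH:5]([OH:3])[CH:2](C)CC=[C:6]=[CH2:7]`? It is an open chain with a hydroxyl group on C5, and C2 now bears C5 in place of C6. At the end of the chain stands an allene, with C6 as its central carbon and C7 as a methylene end.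

B3LYP-D3(BJ)/def2-SVP for energies, geometries and harmonic frequencies alike, ideal gases at 298.15 K and 1 atm each; in this class two molecules meet at the saddle point, and barriers count from the separated molecules. Zero-point energy, thermal enthalpy and entropy all change on the way up; the first two changes, and minus the temperature times the third, make the electronic barrier a free energy of activation.

In free energy the barrier of this step reads 86.9 kcal/mol, in electronic energy 76.3 kcal/mol: they differ by the correction, +10.6 kcal/mol. +13.1 kcal/mol is the entropy term by itself: where two molecules moved and turned freely, one unit does so at the saddle point, and the rest has become vibration.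

Among 48 steps of this class the correction runs from +8.5 kcal/mol to +12.5 kcal/mol in four cases of five, with +10.3 kcal/mol as its median; the step told here lies inside that range. For a further step of the class: its electronic barrier plus 10.3 kcal/mol, margin 2.2 kcal/mol: enough in at least four of five counted steps. Here: 76.3 kcal/mol plus 10.3 kcal/mol makes 86.6 kcal/mol, against 86.9 kcal/mol computed: 0.3 kcal/mol apart, inside the margin. With the geometries unchanged, a better level, ωB97M-V/def2-TZVP, gives this step an electronic barrier of 86.5 kcal/mol.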